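`Fc1c(F)c(F)c([C:3]#[N+:4][CH2-:2])c(F)c1F.C[N:7]=[CH2:9]`

Begin with the bonds, please, and keep the labels in front of you. Two bonds have to be made in this step, C3-C9 and C2-N7, and nothing is drawn as breaking. Here is the whole reaction as drawn: `Fc1c(F)c(F)c([C:3]#[N+:4][CH2-:2])c(F)c1F.C[N:7]=[CH2:9]>>C[N:7]1[CH2:2][N:4]=[C:3](c2c(F)c(F)c(F)c(F)c2F)[CH2:9]1`.

As drawn, from left to right, this step is a 1,3-dipolar cycloaddition of a nitrile ylide to an imine.

In the nitrile ylide on the left, C3 carries a benzene ring with five fluorine atoms and is triply bonded to N4. N4 bears the formal positive charge and is joined to C2, a methylene end with the formal negative charge. In the imine, N7 carries a methyl group and is doubly bonded to C9. So C2 has to bond to N7, and C3 has to bond to C9. Follow the ring round in the product: N7, C2, N4, C3, C9, and back to N7. The product holds a ring of five atoms, three of them carbon and two nitrogen. C9-N7 drops to a single bond, and C3 ends up doubly bonded to N4, with its fluorinated benzene ring still attached. The formal charges on N4 and C2 are gone in the product.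

Now we walk along the path, and you need two conventions for that. Note that here the level is B3LYP-D3(BJ)/def2-SVP in the gas phase, energies are told in electronic energy and a barrier is measured from the complex of the two partners, save where something else is named. Note also that by bond order is meant the Wiberg bond order in the IAO basis, by charge the IAO charge.

You will watch the same two pairs of atoms all the way, C3 with C9 and C2 with N7. Where does the transition state lie? The transition state comes at 44% of the stretch of the path in which the bonds change. Look now at C3-C9 and C2-N7: 44% into the stretch of the path in which the bonds change, the electronic energy at B3LYP-D3(BJ)/def2-SVP in the gas phase stands at 9.2 kcal/mol above the complex of the two partners; C3-C9 is 2.33 Å long (bond order 0.28), C2-N7 is 2.34 Å long (0.23).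

How high is the barrier? The calculation arrives at a barrier of 9.2 kcal/mol in electronic energy above the complex of the two partners at B3LYP-D3(BJ)/def2-SVP in the gas phase. Beside it stands a barrier of 9.7 kcal/mol in electronic energy above the complex of the two partners at ωB97M-V/def2-TZVP//B3LYP-D3(BJ)/def2-SVP in the gas phase.

How far have the bond changes come at the transition state? Judged by how far the bond changes have come at the transition state, 26% on average (under 40% early, over 60% late), the transition state is early; the per cent of the stretch says where it lies on the way, which is another measure. The path runs in one stage.

Move on along the path and read C3-C9 and C2-N7 again: 99% into the stretch of the path in which the bonds change, the electronic energy at B3LYP-D3(BJ)/def2-SVP in the gas phase stands at 39.4 kcal/mol below the complex of the two partners; C3-C9 is 1.73 Å long (bond order 0.90), C2-N7 is 1.51 Å long (0.96). From the point at 99% of that stretch the energy has 14.9 kcal/mol yet to fall to the minimum at the product end of the path. For the whole step, the calculation gives a reaction energy that comes to -54.3 kcal/mol in electronic energy between the minima at the two ends of the path at B3LYP-D3(BJ)/def2-SVP in the gas phase. For steps of this kind the more reliable ωB97M-V/def2-TZVP puts the reaction energy about 7 kcal/mol lower than B3LYP-D3(BJ)/def2-SVP does, which would make it about -61 kcal/mol for this step.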